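`C[CH:3](C)[CH:6]=O.O[NH2:9]`

C3-H9 and C6-N9 have to be made, and N9-H9 and C3-C6 have to be broken, in `C[CH:3](C)[CH:6]=O.O[NH2:9]>>C[CH2:3]C.O=[CH:6][NH:9]O`. The class of this step gathers steps that start from two molecules, drawn from a public data set and recomputed alike, in each of which, as here, a carbon-hydrogen bond forms, a carbon-nitrogen bond forms, a carbon-carbon bond breaks and a hydrogen-nitrogen bond breaks. The class takes in which changing bonds share an atom and leaves out all else in a structure; in size the members go up to 10 non-hydrogen atoms.

What are the two molecules? The one on the left is an aldehyde. Its carbonyl carbon C6 carries the double-bonded oxygen and a hydrogen, and its third bond goes to C3. C3 carries two methyl groups and a hydrogen. The one on the right is hydroxylamine, whose nitrogen N9 carries a hydroxyl group and two hydrogens, one of them H9. Neither molecule has a formal charge.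

Where does each fragment go? H9 passes from N9 to C3, and C6, with its oxygen and its hydrogen, passes from C3 to N9.

Which atoms make up the saddle point of this exchange? C3, C6, N9 and H9 are the reacting atoms there, and they form a ring of four atoms.

What comes out? One product is propane, whose central carbon C3 now bears the former H9. The other is a formamide: C6 now bears N9, and N9 bears a hydroxyl group and one hydrogen.

Geometries from B3LYP-D3(BJ)/def2-SVP; on them electronic energies in the gas phase, barriers from the separated molecules. The barrier of this step: 62.3 kcal/mol at M06-2X/def2-TZVP; 63.7 kcal/mol at ωB97M-V/def2-TZVP; the move, +1.4 kcal/mol. The 90 steps of its class computed alike show +0.6 kcal/mol in the median for that change, eight of ten between +0.1 kcal/mol and +1.1 kcal/mol: this step lies over the upper end of that span. To estimate the barrier at ωB97M-V/def2-TZVP of a next step computed alike, take its barrier at M06-2X/def2-TZVP, add the median of the class and keep 0.5 kcal/mol as allowance; eight of ten or more of the counted steps lay inside. If nothing is added, this step's barrier at M06-2X/def2-TZVP is 1.4 kcal/mol off the one at ωB97M-V/def2-TZVP; the class's median added gives a sum of 62.9 kcal/mol, 0.8 kcal/mol away: outside the allowance. This step is one of the 90 steps counted.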